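In the reaction `C[Si](C)(C)[C:4](=[CH2:2])[CH2:3][O:8][S@@:1](C)=O>>C[Si](C)(C)[C:4]([CH2:2][S:1](C)(=O)=[O:8])=[CH2:3]`, a trimethylsilyl group stands on C4, the carbon that joins the methylene C2 through a double bond and the methylene C3 through a single bond. C3 carries O8, and O8 links this allyl unit to the sulfur S1. S1 is a stereocentre as drawn and bears a methyl group and an oxo oxygen beside O8. The reactant `[CH2:2]=[C:4]([CH2:3][O:8][S@@:1](C)=O)[Si](C)(C)C` therefore has its carbon-oxygen bond at one end of the allyl unit and an open methylene terminus, C2, at the other.

The step drawn here, read from left to right, is a [2,3] rearrangement of an allyl sulfinate to an allyl sulfone.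

The bond C2-S1 forms and C3-O8 breaks. C2-C4 drops to a single bond, C4-C3 rises to a double bond, and O8-S1 rises to a double bond. At the saddle point the reacting atoms form a ring of five atoms. In the product `[CH2:3]=[C:4]([CH2:2][S:1](C)(=O)=[O:8])[Si](C)(C)C`, S1 bears C2 and two doubly bonded oxygens, O8 being one of them, and C3 is the methylene end of the new double bond to C4.

Electronic energies in the gas phase, barriers from the reactant at its lowest located minimum; both levels on geometries from B3LYP-D3(BJ)/def2-SVP. From B3LYP/def2-SVP to B3LYP-D3(BJ)/def2-SVP this step's barrier goes from 35.3 kcal/mol to 33.7 kcal/mol: by -1.6 kcal/mol. Computed alike, 98 steps of its class show a median move of -1.2 kcal/mol; eight of ten moves range from -2.2 kcal/mol to +0.3 kcal/mol: this step lies inside that span. The class moves by -1.2 kcal/mol in the median, by less than its allowance; on a single step the median may help or not; for a next step of this class computed alike, add the class's median to its barrier at B3LYP/def2-SVP and allow 1.5 kcal/mol either way for the barrier at B3LYP-D3(BJ)/def2-SVP: of the steps counted, eight of ten or more bear that out. By themselves this step's two barriers differ by 1.6 kcal/mol; once the median is added the distance is 0.4 kcal/mol (the sum: 34.1 kcal/mol): within the allowance. This step belongs to the 98 steps counted.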